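Two bonds have to be made in `COCc1cccc([C:9]#[N+:3][S-:8])c1.Cl[C:1]#[CH:4]>>COCc1cccc(-[c:9]2[n:3][s:8][cH:4][c:1]2Cl)c1`, C9-C1 and S8-C4, and none has to be broken outright. C9-N3 and C1-C4 are drawn as triple bonds on the left and stand as ring bonds on the right. C9 is attached to a benzene ring that carries a methoxymethyl group in the meta position. N3 carries a formal positive charge and S8 a formal negative one. In the alkyne, C1 bears the chlorine and C4 the hydrogen. The new bonds therefore join the chlorine-bearing carbon to C9 and the hydrogen-bearing carbon to S8, while N3 gains no new partner. The drawn product is neutral at every atom and contains a five-membered ring.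

The step drawn here, read from left to right, is a 1,3-dipolar cycloaddition of a nitrile sulfide to an alkyne.

Three questions remain open. How high is the saddle point between the separated molecules and the product? How much does that height depend on the level at which the energy is evaluated, with the geometries held fixed? How much energy separates the two ends of the path?

For the answers, unless something else is named, an energy here is an electronic energy at ωB97M-V/def2-TZVP on geometries from B3LYP-D3(BJ)/def2-SVP in the gas phase, and a barrier is counted from the separated molecules. The step has a barrier of 12.0 kcal/mol in electronic energy above the separated molecules at ωB97M-V/def2-TZVP//B3LYP-D3(BJ)/def2-SVP in the gas phase.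

The optimised structures can stay as they are while the method that evaluates the energy changes. On the geometries optimised at B3LYP-D3(BJ)/def2-SVP, the saddle point's and those of the minima on both sides, the barrier in electronic energy above the separated molecules in the gas phase comes to 7.7 kcal/mol at B3LYP-D3(BJ)/def2-SVP, 12.5 kcal/mol at M06-2X/6-311+G(d,p), 14.2 kcal/mol at M06-2X/def2-TZVP, 13.5 kcal/mol at ωB97X-D/6-311+G(d,p) and 12.0 kcal/mol at ωB97M-V/def2-TZVP. Each of the other levels can also be read as a shift against the level that produced the geometries. Taking the first of these, in electronic energy in the gas phase, the change from B3LYP-D3(BJ)/def2-SVP to M06-2X/6-311+G(d,p)//B3LYP-D3(BJ)/def2-SVP raises the barrier, counted from the separated molecules, by 4.8 kcal/mol. Next, in electronic energy in the gas phase, the change from B3LYP-D3(BJ)/def2-SVP to M06-2X/def2-TZVP//B3LYP-D3(BJ)/def2-SVP raises the barrier, counted from the separated molecules, by 6.5 kcal/mol. Finally, in electronic energy in the gas phase, the change from B3LYP-D3(BJ)/def2-SVP to ωB97X-D/6-311+G(d,p)//B3LYP-D3(BJ)/def2-SVP raises the barrier, counted from the separated molecules, by 5.8 kcal/mol.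

Where does the step lead? The path has a -76.0 kcal/mol reaction energy in electronic energy between the minima at the two ends of the path at B3LYP-D3(BJ)/def2-SVP in the gas phase. The path also has a -84.7 kcal/mol reaction energy in electronic energy between the minima at the two ends of the path at ωB97M-V/def2-TZVP//B3LYP-D3(BJ)/def2-SVP in the gas phase.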